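`COC(=O)c1ccc([C@@H:8]2[CH:5]=[CH:7][CH2:9][CH:11]=[CH:6]2)cc1`

How does this ring give up its two hydrogens, and what does that cost?

Let us go slowly and start with what the drawing itself tells you, with a pencil and nothing else. Two ring carbons carry the hydrogens that leave. C8 bears H8 and an aryl ring, and that aryl ring has a methyl ester group para to C8. C9 bears H9 and one other hydrogen, and it has no other group on it. Next to C8 stand C5 and C6, next to C9 stand C7 and C11, and each of these four carbons carries one hydrogen. The ring is six-membered and holds two double bonds, C5-C7 and C11-C6.

Here is the whole reaction as drawn: `COC(=O)c1ccc([C@@H:8]2[CH:5]=[CH:7][CH2:9][CH:11]=[CH:6]2)cc1>>COC(=O)c1ccc(-[c:8]2[cH:5][cH:7][cH:9][cH:11][cH:6]2)cc1.[H][H]`.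

As drawn, from left to right, this step is a loss of dihydrogen from a cyclohexa-1,4-diene to an arene.

Now list what must change. H8-C8 and C9-H9 break and H8-H9 forms, so the two hydrogens leave as one molecule. C8-C5, C8-C6, C7-C9 and C9-C11 gain double-bond character, and C5-C7 and C11-C6 give some of theirs up. All six ring bonds end up as bonds of an arene.

Before we open the calculation, try reasoning from these structures alone, the way a forecaster did. The forecaster pictured six electrons shifting around the ring in a cycle. The whole path should then run in one continuous stage, with no intermediate on the way. The forecaster expected both carbon-hydrogen bonds to stretch while the bond between H8 and H9 closed in the same motion. The forecaster judged that the transition state would be central. The forecaster reasoned that strong bonds would have to stretch, and it reasoned that the one compensating bond would be made largely after the transition state. From this it guessed a figure for the barrier. The forecaster thought that the carbon-hydrogen bonds would already have lengthened while H8-H9 still stood above its final length, and it concluded that C9-H9 would change before H8-H9.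

Now we can turn to the calculation and walk the path from the reactant end. The level is B3LYP-D3(BJ)/def2-SVP in the gas phase and the energies are given in electronic energy, unless something else is named; a barrier is counted from the minimum at the reactant end of the path. By bond order is meant the Wiberg bond order in the IAO basis, by charge the IAO charge.

Keep three things in view as we go: the distance between the two leaving hydrogens, and the bond from each of them to its carbon. In our opening view of the molecule, at 2% of the stretch of the path in which the bonds change the electronic energy at B3LYP-D3(BJ)/def2-SVP in the gas phase is 21.5 kcal/mol above the minimum at the reactant end of the path, with H8-H9 at 1.65 Å (bond order 0.03), H8-C8 at 1.14 Å (0.85), C9-H9 at 1.13 Å (0.87).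

Where does the transition state lie? The transition state comes at 36% of the stretch of the path in which the bonds change. At that saddle point, look at the same three contacts once again: at 36% of the stretch of the path in which the bonds change the electronic energy at B3LYP-D3(BJ)/def2-SVP in the gas phase is 45.2 kcal/mol above the minimum at the reactant end of the path, with H8-H9 at 1.05 Å (bond order 0.40), H8-C8 at 1.50 Å (0.46), C9-H9 at 1.46 Å (0.49).

How high is that saddle point? The climb to it comes out as a 45.2 kcal/mol barrier in electronic energy above the minimum at the reactant end of the path at B3LYP-D3(BJ)/def2-SVP in the gas phase. Beside it stands a 48.7 kcal/mol barrier in electronic energy above the minimum at the reactant end of the path at ωB97M-V/def2-TZVP//B3LYP-D3(BJ)/def2-SVP in the gas phase. For the height of the barrier, the blind forecast of 42.0 kcal/mol for the barrier in electronic energy above the minimum at the reactant end of the path at B3LYP-D3(BJ)/def2-SVP in the gas phase lies 3.2 kcal/mol under the calculated value. As for its place on the path, the blind forecast that the transition state would be central holds: judged by how far the bond changes have come, the transition state is central.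

Here is a good question to ask next. Do the two carbon-hydrogen bonds move as a pair, or does one run ahead of the other? Take them one at a time. H8-C8 is half changed at 36% of the stretch of the path in which the bonds change, and C9-H9 is half changed at 37% of that stretch. Along the path H8-C8 and C9-H9 change together. At the transition state, H8-C8 and C9-H9 are about equally far along.

And the new bond between the two hydrogens? H8-H9 is half changed at 41% of the stretch of the path in which the bonds change. The blind forecast that C9-H9 would change before H8-H9 along the path stays open: the calculation does not settle it. On the shape of the path, the forecast that the path would run in one stage holds: along the path the bonds change in one stage.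

Now follow the path on beyond the saddle point. Look again at the same three contacts: at 95% of the stretch of the path in which the bonds change the electronic energy at B3LYP-D3(BJ)/def2-SVP in the gas phase is 19.7 kcal/mol above the minimum at the reactant end of the path, with H8-H9 at 0.77 Å (bond order 0.93), H8-C8 at 2.08 Å (0.05), C9-H9 at 2.06 Å (0.05). The point at 95% of that stretch is not the path's end: its energy stands 26.2 kcal/mol above the minimum at the product end of the path. The calculation gives a reaction energy of -6.5 kcal/mol in electronic energy between the minima at the two ends of the path at B3LYP-D3(BJ)/def2-SVP in the gas phase.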